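What exactly sits on the reacting atoms? The reaction as drawn is `C1CC12[CH:6]=[CH:3][CH:2]=[CH:9]2.COC(OC)[CH:7]=[O:8]>>COC(OC)[C@H:7]1[C@@H:6]2C3(CC3)[C@@H:9]([CH:2]=[CH:3]2)[O:8]1`. In the five-membered ring of `C1CC12[CH:6]=[CH:3][CH:2]=[CH:9]2`, the diene ends C6 and C9 both stand next to the spiro carbon, and that carbon also belongs to the cyclopropane. In `COC(OC)[CH:7]=[O:8]`, the aldehyde carbon C7 bears a hydrogen and the dimethoxymethyl group, and it is doubly bonded to O8.

Which bonds have to change? Two bonds form, C6-C7 and C9-O8. C7-O8 drops to a single bond, and C6-C3 and C2-C9 each drop to a single bond as well. C3-C2 rises to a double bond.

Where, then, is the fork? It cannot lie in the bonds, which are the same on both paths, and in both the reacting atoms form a ring of six atoms at the transition state. The paths differ in whether the dimethoxymethyl group lies endo or exo. The endo path leads to `COC(OC)[C@@H]1O[C@@H]2C=C[C@H]1C21CC1`, and the exo path leads to `COC(OC)[C@@H]1O[C@H]2C=C[C@@H]1C21CC1`.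

Can the structures alone say anything about this choice? The forecaster judged that the dimethoxymethyl group alone would push toward exo. The forecaster reasoned that one methylene of the spiro cyclopropane would lean over the exo side and come close to the group on C7. It thought that the acetal oxygens would make attractive contact with the diene carbons on the endo path. The forecaster assumed that the aldehyde would bring no conjugated acceptor, and that the two arrangements would otherwise be alike. The forecaster expected that the endo path would have the lower barrier, and it reasoned that the two paths would stay close in energy.

The setting, unless another is named: electronic energy, ωB97M-V/def2-TZVP//B3LYP-D3(BJ)/def2-SVP, the gas phase, with a barrier measured from the separated molecules. The blind forecast that the endo path would have the lower barrier holds: the barrier in electronic energy above the separated molecules at ωB97M-V/def2-TZVP//B3LYP-D3(BJ)/def2-SVP in the gas phase on the endo path, 18.2 kcal/mol, is lower than that on the exo path, 20.7 kcal/mol. As for the separation between the two paths, the blind forecast of 1.5 kcal/mol for the gap by which the endo path would lie below the other, both barriers taken in electronic energy above the separated molecules at ωB97M-V/def2-TZVP//B3LYP-D3(BJ)/def2-SVP in the gas phase, came out 1.0 kcal/mol too small, which counts as a hit.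

What is that separation when stated on its own? The barrier in electronic energy above the separated molecules at ωB97M-V/def2-TZVP//B3LYP-D3(BJ)/def2-SVP in the gas phase of the endo path lies 2.5 kcal/mol below that of the exo path, and the endo path is favoured over the exo path, of the paths computed.

A careful reader will next want to see the two products, whose structures differ only in their stereochemistry. Set side by side, the reaction energy in electronic energy between the separate, relaxed molecules of the two sides at ωB97M-V/def2-TZVP//B3LYP-D3(BJ)/def2-SVP in the gas phase on the exo path, -11.5 kcal/mol, and that on the endo path, -11.8 kcal/mol, are about the same.

What has to be known about the transition states themselves? The first need is a measure of how far each bond has come. By bond order is meant the Wiberg bond order in the IAO basis, by charge the IAO charge, at B3LYP-D3(BJ)/def2-SVP. Where do the two saddle points stand along their paths? The transition state is central in both paths.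

Do the two new bonds grow evenly on each path? C6-C7 is further along than C9-O8 at the endo transition state, and at the exo transition state, C9-O8 is less advanced than C6-C7.

Could the paths part in the progress of these bonds, or in the charges on the four atoms that join? The two paths are about the same in the share of its change in bond order that C6-C7 has made, the share of its change in bond order that C9-O8 has made, the charge on C6, the charge on C9, the charge on C7 and the charge on O8, all at the transition state.

One test remains for a sceptic: how much does the comparison of barriers hang on the method used for the energies? With the energies taken from the method that produced the geometries, the barrier in electronic energy above the separated molecules at B3LYP-D3(BJ)/def2-SVP in the gas phase on the endo path, 15.1 kcal/mol, is lower than that on the exo path, 17.2 kcal/mol.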